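The bonds to be made in `[CH:4]#[N+:9][S-:5].c1cc([C:6]2=[CH:1]CCC2)ccn1>>c1cc([C@:6]23CCC[C@H:1]2[CH:4]=[N:9][S:5]3)ccn1` are C4-C1 and S5-C6, and no bond has to be broken outright. The two new bonds draw on two multiple bonds already present. C4-N9 is a triple bond as drawn and drops to a double bond. C1-C6 is a double bond as drawn and drops to a single bond.

Take the two reactants in turn. `[CH:4]#[N+:9][S-:5]` is a chain of three atoms: C4 carries one hydrogen and is triply bonded to N9, N9 carries a formal positive charge, and S5 at the other end carries a formal negative charge. `[CH:1]1=[C:6](c2ccncc2)CCC1` is a five-membered carbocycle with one double bond, C1-C6. C1 carries a hydrogen, C6 carries a pyridine ring, attached through the carbon para to the ring nitrogen, and the other three ring positions are methylene groups.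

The two ends of the chain, C4 and S5, are the atoms that take up new partners. C4 bonds to C1, the alkene carbon with the hydrogen, and S5 bonds to C6, the alkene carbon with the pyridine ring. The nitrogen-sulfur bond stands on both sides of the arrow, so the chain stays whole and a new ring closes through C1, C4, N9, S5 and C6. In `[CH:4]1=[N:9][S:5][C@@:6]2(c3ccncc3)CCC[C@@H:1]12` this five-membered ring shares C1-C6 with the old carbocycle. C4 is now bonded to C1 and its hydrogen and doubly bonded to N9. C6 bears S5, C1, a methylene group and the pyridine ring. C1 and C6 are both stereocentres as drawn, and the formal charges of the chain are gone. Both new bonds are made in the same step, so one saddle point separates the complex of the two partners from the product.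

Each number in a solvent rests on single points at the gas-phase geometries, in electronic energy at B3LYP-D3(BJ)/def2-SVP, and is set against the gas phase; the barrier is counted from the complex of the two partners; up to 0.5 kcal/mol counts as about the same. In the calculation, this step has a barrier of 11.0 kcal/mol in the gas phase. In the conductor-like model acetonitrile lowers the barrier by 1.0 kcal/mol and toluene lowers it by 0.4 kcal/mol: the second counts as about the same as in the gas phase. In SMD acetonitrile lowers the barrier by 1.1 kcal/mol and toluene lowers it by 0.2 kcal/mol: the second counts as about the same as in the gas phase. Which of the two continuum models is used, the conductor-like one or SMD, moves the barrier by no more than 0.5 kcal/mol for either solvent. The pyridine ring on C6 stays as drawn on both sides of the arrow. Charges are IAO charges. The labelled atoms are C4, N9 and S5 of the three-atom chain and C1 and C6 of the carbocycle, where C4-C1 and S5-C6 form, C4-N9 drops to a double bond and C1-C6 drops to a single bond. The labelled atoms bear about as much charge, whatever its sign, at the transition state as at the reactant end of the path. Of every 100 steps computed alike whose labelled atoms bear about as much charge, signs aside, at the transition state, acetonitrile in the conductor-like model lowers the barrier in 46, leaves it about the same in 36 and raises it in 18: this step is one of the 46 with the lower barrier; in SMD acetonitrile lowers this step's barrier.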